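This case is best opened from the drawn structures, and the discussion keeps to what the drawings and the calculation show for this one step. In `C=C/[CH:8]=[N+:5](/[CH2-:4])C`, C8 carries a vinyl group and is drawn with a double bond to N5. N5 bears a methyl group and the formal positive charge, and its single bond leads to C4, a methylene carbon with the formal negative charge. The partner, `[CH2:9]=[CH:6]OC`, has a methoxy group on C6, the oxygen being attached directly to that alkene carbon. C9, at the other end of the double bond, is a methylene end with no substituent. The labelled reaction is `C=C/[CH:8]=[N+:5](\C)[CH2-:4].CO[CH:6]=[CH2:9]>>C=C[C@H:8]1[N:5](C)[CH2:4][C@H:6](OC)[CH2:9]1`.

The step drawn here, read from left to right, is a 1,3-dipolar cycloaddition of an azomethine ylide to an alkene.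

The product as drawn, `C=C[C@@H:8]1[CH2:9][C@@H:6](OC)[CH2:4][N:5]1C`, holds a ring of five atoms, running C8, N5, C4, C6, C9 and back to C8. The vinyl group remains on C8, the methyl group on N5 and the methoxy group on C6. N5 stands between C8 and C4 in this ring, and C9 stands between C8 and C6. The drawn product carries no formal charges. Two bonds form. C8-C9 joins the carbon with the vinyl group to the methylene end of the alkene, and C4-C6 joins the methylene carbon to the carbon with the methoxy group. C8-N5 drops to a single bond, and C9-C6 drops to a single bond.

The drawings leave several matters open. Where along the path does the transition state lie? How high is it? And do C8-C9 and C4-C6 change together, or one after the other?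

In what follows, energies are given in electronic energy at B3LYP-D3(BJ)/def2-SVP in the gas phase, unless something else is named, and a barrier is counted from the complex of the two partners. Here bond orders are Wiberg bond orders in the IAO basis. The atoms to watch are the two pairs that must become bonded. Take C8 with C9 and C4 with C6: at 3% of the stretch of the path in which the bonds change the electronic energy at B3LYP-D3(BJ)/def2-SVP in the gas phase is 1.6 kcal/mol above the complex of the two partners, with C8-C9 at 2.83 Å (bond order 0.05), C4-C6 at 2.86 Å (0.06).

The next place to look is the saddle point. The transition state on this path is the exo one, and its reacting atoms form a ring of five atoms. As for its position, the transition state lies at 42% of the stretch of the path in which the bonds change. In terms of the bonds, judged by how far the bond changes have come, the transition state is early. Which of the two new bonds has come further at that saddle point? At the transition state, C4-C6 and C8-C9 are about equally far along.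

How high does the saddle point stand? The climb to it comes out as a 6.0 kcal/mol barrier in electronic energy above the complex of the two partners at B3LYP-D3(BJ)/def2-SVP in the gas phase. Beside it stands a 6.7 kcal/mol barrier in electronic energy above the complex of the two partners at ωB97M-V/def2-TZVP//B3LYP-D3(BJ)/def2-SVP in the gas phase.

The question of sequence concerns the whole stretch and one saddle point alone does not answer it. Over that stretch, along the path C4-C6 and C8-C9 change together. Each bond can also be placed on its own: C4-C6 reaches half of its change at 55% of the stretch of the path in which the bonds change, and C8-C9 reaches half of its change at 57% of that stretch. In the calculation, along the path the bonds change in one stage.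

Beyond the saddle point, the eye goes back to the same two pairs of atoms. Look again at those two contacts: at 75% of the stretch of the path in which the bonds change the electronic energy at B3LYP-D3(BJ)/def2-SVP in the gas phase is 10.4 kcal/mol below the complex of the two partners, with C8-C9 at 2.00 Å (bond order 0.72), C4-C6 at 1.96 Å (0.74). At 75% of that stretch the path is not yet at its end: the energy there lies 36.3 kcal/mol above the minimum at the product end of the path. The calculation finds a reaction energy in electronic energy between the minima at the two ends of the path at B3LYP-D3(BJ)/def2-SVP in the gas phase that comes to -46.7 kcal/mol. For steps of this kind the more reliable ωB97M-V/def2-TZVP puts the reaction energy about 9 kcal/mol lower than B3LYP-D3(BJ)/def2-SVP does, which would make it about -56 kcal/mol for this step.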